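`C/[CH:5]=[CH:9]/[CH:3]=[CH:2]/CO.FC[CH:7]=[O:1]`

We have two bonds to make, C5-C7 and C2-O1, and we write the whole step on the board to see where they go: `C/[CH:5]=[CH:9]/[CH:3]=[CH:2]/CO.FC[CH:7]=[O:1]>>C[C@@H:5]1[CH:9]=[CH:3][C@H:2](CO)[O:1][C@H:7]1CF`. No bond on the board breaks outright, yet C5-C9 drops to a single bond, C3-C2 drops to a single bond, and C7-O1 drops to a single bond. C9-C3, the link between the two drawn carbon-carbon double bonds, rises to a double bond. C5 carries the methyl group, C2 the hydroxymethyl group and C7 the fluoromethyl group, and in the product these three atoms stand in a six-membered ring with C9, C3 and O1.

The step drawn here, read from left to right, is a hetero-Diels-Alder reaction of a diene with a heterodienophile.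

At the saddle point of this step the reacting atoms form a ring of six atoms, and its shape is exo. We take that saddle point and the minima on both sides as optimised at B3LYP-D3(BJ)/def2-SVP, and every other level we write up is a single point on those geometries. Two questions stand open. How high is the saddle point above the two separated molecules, and how far does that number differ from level to level?

Let us fix the convention: energies are given in electronic energy at B3LYP-D3(BJ)/def2-SVP in the gas phase and a barrier is counted from the separated molecules, unless something else is named. The climb to the saddle point comes out as a 13.4 kcal/mol barrier at B3LYP-D3(BJ)/def2-SVP in the gas phase, in electronic energy, above the separated molecules. For the step as a whole we have a reaction energy of -29.8 kcal/mol at B3LYP-D3(BJ)/def2-SVP in the gas phase, in electronic energy, between the separate, relaxed molecules of the two sides.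

Next on the board is the same functional and basis set with the dispersion term taken away. This level gives a 22.4 kcal/mol barrier at B3LYP/def2-SVP//B3LYP-D3(BJ)/def2-SVP in the gas phase, in electronic energy, above the separated molecules. The whole step stands at a reaction energy of -21.0 kcal/mol at B3LYP/def2-SVP//B3LYP-D3(BJ)/def2-SVP in the gas phase, in electronic energy, between the separate, relaxed molecules of the two sides. What does the dispersion term do to this saddle point? At B3LYP-D3(BJ)/def2-SVP, in electronic energy, the D3(BJ) dispersion term lowers the barrier, counted from the separated molecules, by 9.0 kcal/mol.

Now we put the dispersion term back and change the basis set alone. The climb now reads as a 13.0 kcal/mol barrier at B3LYP-D3(BJ)/6-31G(d)//B3LYP-D3(BJ)/def2-SVP in the gas phase, in electronic energy, above the separated molecules. For the whole step we write a reaction energy of -29.4 kcal/mol at B3LYP-D3(BJ)/6-31G(d)//B3LYP-D3(BJ)/def2-SVP in the gas phase, in electronic energy, between the separate, relaxed molecules of the two sides. How far apart are these two basis sets at this saddle point? In electronic energy in the gas phase, the change from B3LYP-D3(BJ)/def2-SVP to B3LYP-D3(BJ)/6-31G(d)//B3LYP-D3(BJ)/def2-SVP moves the barrier, counted from the separated molecules, by 0.4 kcal/mol: the two values count as about the same.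

The last level on our list changes both functional and basis set. Here the calculation has a 21.0 kcal/mol barrier at ωB97M-V/def2-TZVP//B3LYP-D3(BJ)/def2-SVP in the gas phase, in electronic energy, above the separated molecules. The whole step comes to a reaction energy of -29.8 kcal/mol at ωB97M-V/def2-TZVP//B3LYP-D3(BJ)/def2-SVP in the gas phase, in electronic energy, between the separate, relaxed molecules of the two sides. And the shift against the level of the geometries? In electronic energy in the gas phase, the change from B3LYP-D3(BJ)/def2-SVP to ωB97M-V/def2-TZVP//B3LYP-D3(BJ)/def2-SVP raises the barrier, counted from the separated molecules, by 7.6 kcal/mol.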